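I begin with what the forecaster had. It could see the structures. It could not see a single number from the calculation. I take the same drawing: `c1(Br)cc(C)c(Oc2[c:7]([Cl:1])nnc(c2)Nc2ccc(cc2)C#N)c(C)c1.c1cc[n-:4]c1>>c1(Oc2cc(nn[c:7]2-[n:4]2cccc2)Nc2ccc(C#N)cc2)c(cc(Br)cc1C)C.[Cl-:1]`.

As drawn, the step is an attack by an anionic nucleophile at a halogen-bearing aromatic carbon.

I read the left side. One six-membered ring of the substrate holds two adjacent nitrogens. C7 stands next to one of those nitrogens and bears Cl1. The pyrrolide carries its formal negative charge on N4. On the right side, N4 is bonded to C7 and chloride stands alone. C7-N4 forms. C7-Cl1 breaks. I commit to that reading and turn to the reasoning.

The forecaster reasoned that the ring nitrogens would draw electron density away from C7. It thought the aryloxy and amino groups would oppose the attack by feeding electrons into the ring. It judged the pyrrolide to be a rather weak nucleophile with its charge spread over its ring. The forecaster expected the anion to bind strongly at the acidic amino hydrogen. It reasoned that the anion would have to leave that site to attack C7, and that the lost binding would raise the barrier. The forecaster pictured the new bond to N4 as well formed but long. It expected C7-Cl1 to be moderately stretched, since chloride should be a good leaving group. The forecaster concluded with a figure for the barrier and one for each length.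

Now I open the calculation. The scale is gas-phase electronic energy, from the partners' complex. The source of the structures and energies is OrbMol v2, a neural network potential.

How high is the climb? The attack on C7 comes with a barrier that comes to 11.7 kcal/mol. The blind guess of 17.0 kcal/mol for the barrier lies 5.3 kcal/mol over the calculated value. The start is one located arrangement of the partners, in one conformer, which need not be the lowest.

Next I note the overall energy change, a -39.2 kcal/mol reaction energy from the first minimum to the last, with the products still together as one complex.

Then I look at the transition state itself. GFN2-xTB gave both the charges and the Wiberg bond orders. I take the charge on each partner: the pyrrolide has given up electron density at the saddle point, and the substrate has taken up electron density at the transition state. The two changing bonds show a bond order of 0.41 for C7-N4 in the transition structure and a bond order of 0.91 for C7-Cl1.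

Now the lengths, one bond at a time. For the new bond, the product gives me C7-N4 measuring 1.42 Å at the product end. The saddle point has C7-N4 at 1.97 Å in the transition structure. The guess of 1.90 Å for C7-N4 is 0.07 Å shorter than the calculated value.

I turn to the breaking bond. The reactant has C7-Cl1 measuring 1.73 Å at the path's start. The saddle point has C7-Cl1 measuring 1.78 Å in the transition state. The forecast of 2.08 Å for C7-Cl1 is 0.30 Å longer than the calculated value. The potential stands in for ωB97M-V in def2-TZVPD. One shift fitted to DFT on steps of this kind lowered the energy of the saddle point by three tenths of a kcal/mol.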